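`[NH:1]=[NH+:2][NH-:4].[CH2:7]=[CH2:3]`

Which bonds have to be made and broken between N1, C7, C3 and N4? Read them off the drawing: `[NH:1]=[NH+:2][NH-:4].[CH2:7]=[CH2:3]>>[NH:1]1[NH:2][NH:4][CH2:3][CH2:7]1`.

As drawn, from left to right, this step is a 1,3-dipolar cycloaddition of an azimine to an alkene.

You start with two molecules. The azimine `[NH:1]=[NH+:2][NH-:4]` is an open chain of three nitrogens, N1, N2 and N4, each carrying one hydrogen. N1 is double-bonded to N2, N2 bears the formal positive charge, and N4, single-bonded to N2, bears the formal negative charge. Ethene `[CH2:7]=[CH2:3]` has two methylene ends, C7 and C3, joined by a double bond. What do you have to make? Two bonds form: N1-C7 and N4-C3. And what breaks? The drawing shows none that does. N1-N2 drops to a single bond, and C7-C3 drops to a single bond. The product `[CH2:3]1[CH2:7][NH:1][NH:2][NH:4]1` is a neutral ring of five atoms: N1, N2, N4, C3 and C7.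

Nothing was optimised in a solvent model: the gas-phase geometries are kept, and the energy in such a model is computed on them as they are; all barriers rest on electronic energies from B3LYP-D3(BJ)/def2-SVP; as its zero a barrier has the separated molecules. From a conductor-like polarizable continuum model of acetonitrile to the SMD (solvation model based on density) continuum model of acetonitrile this step's barrier goes from 13.6 kcal/mol to 12.0 kcal/mol; the shift with the change of model is -1.6 kcal/mol. Among the steps counted for the class, 224 in all, the median shift of the barrier is -0.7 kcal/mol; eight of ten lie between -1.2 kcal/mol and -0.3 kcal/mol; this step is one of the counted; it lies below that span. For a further step that belongs to this class, take 0.7 kcal/mol off the value in the conductor-like model of acetonitrile, and the result estimates that step's barrier in the SMD model of acetonitrile; the margin on that is 0.5 kcal/mol (so far does the span reach from its median); the margin is as wide as the shift scatters in the class and says nothing of a model's accuracy; the margin of this class is larger than half of its median shift (0.5 kcal/mol against 0.7 kcal/mol): in eight of ten counted steps the barrier shifts the same way, by -1.2 kcal/mol at one end and -0.3 kcal/mol at the other. This step's barrier by the rule is 13.6 kcal/mol less 0.7 kcal/mol, which is 12.9 kcal/mol, and the calculation in the SMD model of acetonitrile has 12.0 kcal/mol; the two lie 0.9 kcal/mol apart, outside the margin; the barrier in the conductor-like model of acetonitrile, left as it is, lies 1.6 kcal/mol from the value computed in the SMD model of acetonitrile.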